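The ring of atoms in which the bonds change is assembled from two molecules: `Br[C:5]([CH:3]=[CH2:6])=[CH2:7].O=C1C=C(Br)C(=O)[CH:2]=[CH:1]1>>O=C1C=C(Br)C(=O)[C@@H:2]2[CH2:6][CH:3]=[C:5](Br)[CH2:7][C@H:1]12`. The open-chain partner carries bromine on C5 and has its double bonds at C6-C3 and C5-C7. The cyclic partner, a six-membered ring with two carbonyl groups and one bromine, contributes its double bond C2-C1. As drawn, from left to right, this step is a Diels-Alder reaction. Two bonds form, C6-C2 and C7-C1, and a new ring closes through them. C3-C5 rises to a double bond, while C6-C3, C5-C7 and C2-C1 each drop to a single bond. The second bromine and both carbonyl groups are drawn alike on both sides.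

At the saddle point the six atoms C1, C2, C6, C3, C5 and C7 form the ring, and the shape is exo. The saddle point and the minima on both sides were optimised at B3LYP-D3(BJ)/def2-SVP, the geometry's own level; each other level named below is a single point on these geometries. How high is the barrier at each level? What reaction energy goes with it? And how far does each number differ from that of the geometry's own level? This discussion stays with one saddle point.

Unless something else is named, an energy here is an electronic energy at B3LYP-D3(BJ)/def2-SVP in the gas phase and a barrier is counted from the separated molecules. The calculation starts from a 9.0 kcal/mol barrier at B3LYP-D3(BJ)/def2-SVP in the gas phase, in electronic energy, above the separated molecules. Beside it stands a -44.8 kcal/mol reaction energy at B3LYP-D3(BJ)/def2-SVP in the gas phase, in electronic energy, between the separate, relaxed molecules of the two sides.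

The first change concerns the basis set alone. This single point gives a 12.2 kcal/mol barrier at B3LYP-D3(BJ)/def2-TZVP//B3LYP-D3(BJ)/def2-SVP in the gas phase, in electronic energy, above the separated molecules. The reaction side of the step comes to a -36.6 kcal/mol reaction energy at B3LYP-D3(BJ)/def2-TZVP//B3LYP-D3(BJ)/def2-SVP in the gas phase, in electronic energy, between the separate, relaxed molecules of the two sides. Going from B3LYP-D3(BJ)/def2-SVP to B3LYP-D3(BJ)/def2-TZVP//B3LYP-D3(BJ)/def2-SVP, in electronic energy in the gas phase, raises the barrier, counted from the separated molecules, by 3.2 kcal/mol.

A change of functional comes next, with the small basis set kept. The step now has a 7.1 kcal/mol barrier at PBE0-D3(BJ)/def2-SVP//B3LYP-D3(BJ)/def2-SVP in the gas phase, in electronic energy, above the separated molecules. Its companion is a -55.6 kcal/mol reaction energy at PBE0-D3(BJ)/def2-SVP//B3LYP-D3(BJ)/def2-SVP in the gas phase, in electronic energy, between the separate, relaxed molecules of the two sides. Going from B3LYP-D3(BJ)/def2-SVP to PBE0-D3(BJ)/def2-SVP//B3LYP-D3(BJ)/def2-SVP, in electronic energy in the gas phase, lowers the barrier, counted from the separated molecules, by 1.9 kcal/mol.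

The same functional is then paired with the large basis set. That pairing yields a 9.4 kcal/mol barrier at PBE0-D3(BJ)/def2-TZVP//B3LYP-D3(BJ)/def2-SVP in the gas phase, in electronic energy, above the separated molecules. With it comes a -48.6 kcal/mol reaction energy at PBE0-D3(BJ)/def2-TZVP//B3LYP-D3(BJ)/def2-SVP in the gas phase, in electronic energy, between the separate, relaxed molecules of the two sides. Going from B3LYP-D3(BJ)/def2-SVP to PBE0-D3(BJ)/def2-TZVP//B3LYP-D3(BJ)/def2-SVP, in electronic energy in the gas phase, moves the barrier, counted from the separated molecules, by 0.4 kcal/mol: the two values count as about the same.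

One level remains, a third functional with the large basis set. The calculation arrives at a 15.2 kcal/mol barrier at M06-2X/def2-TZVP//B3LYP-D3(BJ)/def2-SVP in the gas phase, in electronic energy, above the separated molecules. The two sides of the step are then separated by a -43.4 kcal/mol reaction energy at M06-2X/def2-TZVP//B3LYP-D3(BJ)/def2-SVP in the gas phase, in electronic energy, between the separate, relaxed molecules of the two sides. Going from B3LYP-D3(BJ)/def2-SVP to M06-2X/def2-TZVP//B3LYP-D3(BJ)/def2-SVP, in electronic energy in the gas phase, raises the barrier, counted from the separated molecules, by 6.2 kcal/mol.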